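A: Begin with what the forecaster could see: the drawn structures, the list of bonds that change, the boat shape of the six reacting atoms, and the method. It saw no energy, no distance and no bond order from the calculation.

B: Then read me the structures as it had them.

A: The starting diene is `F[C:5]([CH2:3][CH2:2][CH:1]=[CH2:9])=[CH2:4]`. Six carbons make the reacting chain: C4, C5, C3, C2, C1, C9. The fluorine stands on C5. C2-C3 is the single bond in the middle of that chain, and it breaks. C9 and C4 are the two methylene ends, and C9-C4 forms. C3-C5 rises to a double bond and C1-C2 rises to a double bond. C5-C4 drops to a single bond and C9-C1 drops to a single bond.

B: And the product?

A: Written plainly it is `C=CCCC(=C)F`, the same molecule as the starting diene, with the fluorine still on C5.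

B: What did the forecaster make of that sameness?

A: The forecaster reasoned that a step leading back to the same diene should have a saddle point lying midway between the two sides. It expected the breaking and the forming bond to be stretched by almost equal amounts there.

B: Almost equal, so there was a difference in its guess?

A: The forecaster thought that the boat would hold the two three-carbon halves eclipsed over each other, and it expected the partial bonds at the ends to be long for that reason. It guessed the breaking bond would be marginally the shorter of the two, since the fluorine-bearing carbon is the neighbour of C3. In the forecaster's view that end would stay a little tighter.

B: How did it get to a barrier?

A: The forecaster assumed a typical chair value as its base and expected the boat to cost several units on top. It judged that the fluorine would change the height by a small amount only, perhaps downward.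

B: Now the calculation. What does the saddle point look like?

A: The geometry has C9-C4 at 2.16 Å and C2-C3 at 2.16 Å at the transition state. For scale, the broken bond starts from a C2-C3 distance of 1.54 Å at the reactant end of the path, and the new one ends at a C9-C4 distance of 1.54 Å at the product end of the path.

B: Before you go to bond orders, say what they are.

A: Here charges are IAO charges and bond orders are Wiberg bond orders in the IAO basis, at B3LYP-D3(BJ)/def2-SVP. The calculation gives a C9-C4 bond order of 0.43 at the transition state and a C2-C3 bond order of 0.43. On the fluorinated side it finds a C3-C5 bond order of 1.42 and a C5-C4 bond order of 1.42. On the other side it finds a C1-C2 bond order of 1.46 and a C9-C1 bond order of 1.46.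

B: How far along is the change as a whole?

A: By the calculation, the two forming and breaking bonds have made 50% of their change in bond order on average. It also gives a synchronicity of 0.87 at the transition state, and the path runs in one stage.

B: Do the end carbons carry any shift in charge?

A: At C4 the calculation goes from a charge of -0.37 e on C4 at the reactant end of the path to a charge of -0.31 e on C4 at the transition state. C3 is found with a charge of -0.31 e on C3.

B: Then the energy. State the convention.

A: Throughout, energies are given in free energy (low modes after Grimme, 1 atm) at ωB97M-V/def2-TZVP//B3LYP-D3(BJ)/def2-SVP in the gas phase, unless something else is named, and a barrier is counted from the reactant at its lowest located minimum. The transition state computed for this step is a boat. The calculation gives a barrier of 44.4 kcal/mol in free energy (low modes after Grimme, 1 atm) above the reactant at its lowest located minimum at ωB97M-V/def2-TZVP//B3LYP-D3(BJ)/def2-SVP in the gas phase. Across the step it gives a reaction energy of 0.0 kcal/mol in free energy (low modes after Grimme, 1 atm) between the separate, relaxed molecules of the two sides at ωB97M-V/def2-TZVP//B3LYP-D3(BJ)/def2-SVP in the gas phase.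

B: Go through the guesses one at a time. Where on the path does the saddle point lie?

A: On that point, the blind forecast that the transition state would be central holds: the transition state is central.

B: The new bond between the methylene ends?

A: For its length, the blind forecast of 2.22 Å for C9-C4 at the transition state came out 0.06 Å too long, which counts as a hit.

B: The bond that opens?

A: There, the forecast of 2.17 Å for C2-C3 came out 0.01 Å too long, which counts as a hit.

B: And the height of the climb?

A: On the energy, the blind forecast of 41.0 kcal/mol for the barrier in free energy (low modes after Grimme, 1 atm) above the reactant at its lowest located minimum at ωB97M-V/def2-TZVP//B3LYP-D3(BJ)/def2-SVP in the gas phase came out 3.4 kcal/mol too low.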